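`CO[C:7]([O:5][C@@H:8](C1CC1)[CH:6]=[CH2:1])=[CH2:2]`

Both reactions run on the same six reacting atoms: C2, C7, O5, C8, C6 and C1. C7 carries a methoxy group and the methylene end C2, O5 links C7 to C8, and C8 bears C6, whose double bond runs to the methylene end C1. In both reactions C2-C1 forms and O5-C8 breaks. C7-O5 rises to a double bond, C8-C6 rises to a double bond, C2-C7 drops to a single bond, and C6-C1 drops to a single bond. At the transition state of each, the reacting atoms form a ring of six atoms, a boat.

One thing differs: the group on C8. The two reactions are `CO[C:7]([O:5][C@@H:8](C1CC1)[CH:6]=[CH2:1])=[CH2:2]>>CO[C:7](=[O:5])[CH2:2][CH2:1]/[CH:6]=[CH:8]/C1CC1`, with a cyclopropyl group, and `CO[C:7]([O:5][C@@H:8](OC(C)C)[CH:6]=[CH2:1])=[CH2:2]>>CO[C:7](=[O:5])[CH2:2][CH2:1]/[CH:6]=[CH:8]/OC(C)C`, with an isopropoxy group. C8 is itself a reacting atom, one end of the bond that breaks. What has to be known? Does this group touch the barrier at all, and by how much? And which bonds at the transition state differ between the two members?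

Unless something else is named, an energy here is an electronic energy at ωB97M-V/def2-TZVP on geometries from B3LYP-D3(BJ)/def2-SVP in the gas phase, and a barrier is counted from the reactant at its lowest located minimum. Now the barrier itself, for the two members side by side. From the cyclopropyl member to the isopropoxy member the barrier in electronic energy above the reactant at its lowest located minimum at ωB97M-V/def2-TZVP//B3LYP-D3(BJ)/def2-SVP in the gas phase goes down by 3.8 kcal/mol, from 24.9 kcal/mol to 21.1 kcal/mol.

A gap in energy leaves open what differs in the structures. The bond at the carbon that bears the group is the one to check: how long is O5-C8 at each transition state? O5-C8 at the transition state of the isopropoxy member, 1.94 Å, is longer than that bond at the transition state of the cyclopropyl member, 1.90 Å. And the new bond between the two methylene ends, C2-C1? C2-C1 at the transition state of the isopropoxy member, 2.76 Å, is longer than that bond at the transition state of the cyclopropyl member, 2.68 Å.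

Does a length give the whole answer, or do the bond orders tell something further? The bond orders are of Wiberg's kind, in the IAO basis, at B3LYP-D3(BJ)/def2-SVP, and the mean share of their change in bond order that the two forming and breaking bonds have made at the transition state of the cyclopropyl member, 35%, and that at the transition state of the isopropoxy member, 36%, are about the same. Which of the two bonds has come further in each member? At the transition state of the cyclopropyl member, C2-C1 is less advanced than O5-C8, and at the transition state of the isopropoxy member, C2-C1 is less advanced than O5-C8. How evenly do the two bonds change? The synchronicity at the transition state of the isopropoxy member, 0.43, is smaller than that at the transition state of the cyclopropyl member, 0.53. Where on the path do these structures stand? The transition state is early in both members.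

In both products the varied group sits on C8, now part of the double bond to C6, and C7 has become the carbon of a methyl ester. What energy separates the two sides of each step? The reaction energy in electronic energy between the separate, relaxed molecules of the two sides at ωB97M-V/def2-TZVP//B3LYP-D3(BJ)/def2-SVP in the gas phase for the isopropoxy member, -35.1 kcal/mol, is higher than that for the cyclopropyl member, -36.8 kcal/mol.

What does the method behind the geometries say of the same two barriers? The barrier in electronic energy above the reactant at its lowest located minimum at B3LYP-D3(BJ)/def2-SVP in the gas phase for the cyclopropyl member, 19.6 kcal/mol, is higher than that for the isopropoxy member, 14.3 kcal/mol.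

Does the C2-C1 distance at the transition state go along with the barrier in this pair?

In this pair the lower barrier in electronic energy above the reactant at its lowest located minimum at ωB97M-V/def2-TZVP//B3LYP-D3(BJ)/def2-SVP in the gas phase goes with the longer C2-C1 distance at the transition state.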